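Which bonds change in this step, between which atoms, and how high is its barrier? As drawn in `CC(=C\O)/[CH:7]=[N:9]/C.O=[CH2:4]>>C/C(=C\O)[CH2:7][N:9](C)[CH:4]=O`, the nitrogen N9 carries a methyl group, and its double-bond partner C7 carries one hydrogen and stands next to a carbon that bears a second methyl group. That carbon is double-bonded to a carbon with a hydroxyl group, which gives an enol unit on the imine. The other molecule is formaldehyde, whose carbon C4 carries the oxygen, H4 and one more hydrogen. The steps of one class all share one pattern of changing bonds between the same elements; in this step a carbon-hydrogen bond forms, a carbon-nitrogen bond forms, a carbon-hydrogen bond breaks and a carbon-nitrogen double bond becomes a single bond; the members are steps that start from two molecules, taken from a public data set and computed anew. The sorting looks at the changing bonds and at which of them share an atom, at nothing beyond in the molecules; the members hold up to 9 non-hydrogen atoms. The imine takes up both the carbon and one hydrogen of formaldehyde across its carbon-nitrogen double bond. On the nitrogen side, N9-C4 forms. On the carbon side, C7-H4 forms, and C4-H4 breaks in the same step. C7-N9 drops to a single bond. At the saddle point the reacting atoms C7, N9, C4 and H4 form a ring of four atoms. In the product `C/C(=C\O)[CH2:7][N:9](C)[CH:4]=O`, C7 is a methylene carbon carrying the former H4, and N9 is the nitrogen of a formamide, with C4 as its formyl carbon. On geometries from B3LYP-D3(BJ)/def2-SVP throughout: electronic energies in the gas phase, with barriers from the separated molecules. 45.5 kcal/mol at B3LYP/def2-SVP, 40.5 kcal/mol at B3LYP-D3(BJ)/def2-SVP: this step's barrier moves by -5.0 kcal/mol between the two. Over 32 steps of the class, computed alike, that change has a median of -4.7 kcal/mol; its middle eight tenths run from -5.8 kcal/mol to -3.5 kcal/mol: this step lies inside that span. Take the barrier at B3LYP/def2-SVP of a next step computed alike and add the median of its class; the barrier at B3LYP-D3(BJ)/def2-SVP should lie within 1.2 kcal/mol of that: in the class itself that held for eight of ten or more of the steps. With nothing added this step's barrier at B3LYP/def2-SVP lies 5.0 kcal/mol from the one at B3LYP-D3(BJ)/def2-SVP; the class's median brings it to 40.8 kcal/mol, which is 0.3 kcal/mol off: within the allowance. The 32 steps counted include this step.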